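`CO[C:2]#[CH:6].C[S:5][OH:9]`

The bonds C6-H9 and C2-S5 have to be made, and O9-H9 has to be broken, in this reaction: `CO[C:2]#[CH:6].C[S:5][OH:9]>>CO[C:2](=[CH2:6])[S@@:5](C)=[O:9]`.

As drawn, from left to right, this step is a syn addition of a sulfenic acid to an alkyne over five centres, giving the vinyl sulfoxide.

What are the two molecules on the left? One is the alkyne `[CH:6]#[C:2]OC`, with a methoxy group on C2 and a hydrogen on C6. The other is the sulfenic acid `C[S:5][OH:9]`, with a methyl group on S5 and H9 on O9.

What stands on the right? A single molecule, the vinyl sulfoxide `[CH2:6]=[C:2](OC)[S@@:5](C)=[O:9]`, drawn with a defined configuration at S5. All three species are drawn neutral.

What sits at the two alkyne carbons in the product? C6 now carries two hydrogens, the former H9 and its own. C2 carries the methoxy group and S5 on the same carbon.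

What happens to the multiple bonds? C6-C2, a triple bond in the alkyne, is drawn double in the product. The sulfur-oxygen bond, single in the acid, is also drawn double, and O9 ends up as a terminal oxygen with no hydrogen on it.

Each reaction energy is the difference between the separate, relaxed molecules of the two sides: what the product side has, less what the reactant side has; the geometries, the harmonic frequencies and the energies all come from one level, B3LYP-D3(BJ)/def2-SVP in the gas phase; in this class two molecules become one. The electronic reaction energy of this step, -35.3 kcal/mol, becomes -32.4 kcal/mol with zero-point energy: the correction amounts to +2.9 kcal/mol. Every vibration keeps some energy even at absolute zero, its zero-point energy; where two molecules join, part of their translation and rotation turns into new vibrations, which add to the product side's zero-point energy. Over 22,029 computed steps of every class in which two molecules become one (up to 28 non-hydrogen atoms), the middle one of the corrections is +4.5 kcal/mol; four in five stay between +3.4 kcal/mol and +5.6 kcal/mol; without a class to go by, the estimate is the electronic reaction energy plus 4.5 kcal/mol, give or take 1.1 kcal/mol. That count is mostly of cycloadditions, though, and a whole class of any kind can lie outside its margin. The 289 steps counted for this class have their median correction at +2.9 kcal/mol, and four in five of the corrections lie between +2.7 kcal/mol and +3.1 kcal/mol; this step lies inside that range. To estimate the reaction energy with zero-point energy of a further step of this class, add 2.9 kcal/mol to its electronic reaction energy and allow 0.2 kcal/mol, as far as that range reaches from the median; both margins are on the correction between the two kinds of energy, neither on the level's own error. The coarser rule, worked on this step, gives -30.8 kcal/mol where the calculation has -32.4 kcal/mol: 1.6 kcal/mol apart, outside the coarser rule's margin of 1.1 kcal/mol. The class's rule on this step: -35.3 kcal/mol plus 2.9 kcal/mol gives -32.4 kcal/mol, which is the computed value to the tenth; here the class's rule comes nearer.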